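The tert-butoxy ring `CC(C)(C)O[C:8]1=[C:1](Cl)[C:2](=[O:9])[C:3](=[O:5])[O:4]1` and the isopropyl ring `CC(C)[C:8]1=[C:1](Cl)[C:2](=[O:9])[C:3](=[O:5])[O:4]1` are both five-membered, built from O4, C3, C2, C1 and C8, with O5 on C3, O9 on C2 and a chlorine on C1. The one group that differs stands on C8. It is tert-butoxy in one member and isopropyl in the other. C8 is itself a reacting atom, bonded to O4 and C1 in the ring. The step has the same form in both members, written here for the tert-butoxy ring: `CC(C)(C)O[C:8]1=[C:1](Cl)[C:2](=[O:9])[C:3](=[O:5])[O:4]1>>CC(C)(C)O[C:8]([C:1](Cl)=[C:2]=[O:9])=[O:4].[C-:3]#[O+:5]`. O4-C3 and C3-C2 break, C3 leaves with O5 as carbon monoxide, C3-O5 rises to a triple bond, O4-C8 rises to a double bond, C1-C8 drops to a single bond and C2-C1 rises to a double bond.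

From the structures one would expect a group on a reacting atom to matter. The forecaster reasoned that the tert-butoxy group would make the forming carbonyl at C8 an ester. With the isopropyl group it would be a simple ketone. An alkoxy group next to a carbonyl should be a stronger stabilising partner than one on an alkene. The oxygen of the tert-butoxy group should feed C8 as the ester forms. The isopropyl group was thought to offer only weak help. The forecaster concluded that the tert-butoxy member would have the lower barrier, and it guessed a figure for the gap between the two.

What follows is electronic energy at ωB97M-V/def2-TZVP on geometries from B3LYP-D3(BJ)/def2-SVP in the gas phase wherever nothing else is named, with each barrier counted from the reactant at its lowest located minimum. On the direction of the effect: the blind forecast that the tert-butoxy member would have the lower barrier holds: the barrier in electronic energy above the reactant at its lowest located minimum at ωB97M-V/def2-TZVP//B3LYP-D3(BJ)/def2-SVP in the gas phase for the tert-butoxy member, 20.9 kcal/mol, is lower than that for the isopropyl member, 31.0 kcal/mol. In the calculation, the barrier in electronic energy above the reactant at its lowest located minimum at ωB97M-V/def2-TZVP//B3LYP-D3(BJ)/def2-SVP in the gas phase of the tert-butoxy member lies 10.1 kcal/mol below that of the isopropyl member. The blind forecast of 3.0 kcal/mol for the gap by which the tert-butoxy member would lie below the other, both barriers taken in electronic energy above the reactant at its lowest located minimum at ωB97M-V/def2-TZVP//B3LYP-D3(BJ)/def2-SVP in the gas phase, came out 7.1 kcal/mol too small.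

Now the two transition states, where charges are IAO charges and bond orders are Wiberg bond orders in the IAO basis, at B3LYP-D3(BJ)/def2-SVP. The transition state is late in both members. Of the two breaking bonds, O4-C3 is the one that ends on an atom bonded to C8. O4-C3 is further along than C3-C2 at the transition state of the tert-butoxy member. For the pair of breaking bonds, the two breaking bonds have made 74% of their change in bond order on average at the transition state of the isopropyl member, and the two breaking bonds have made 69% of their change in bond order on average at the transition state of the tert-butoxy member. Read side by side, the mean share of their change in bond order that the two breaking bonds have made at the transition state of the isopropyl member, 74%, and that at the transition state of the tert-butoxy member, 69%, are about the same. On how evenly the bonds change, the synchronicity at the transition state of the tert-butoxy member, 0.84, is smaller than that at the transition state of the isopropyl member, 0.90.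

With the carbon monoxide gone and the products relaxed, the reaction energy in electronic energy between the separate, relaxed molecules of the two sides at ωB97M-V/def2-TZVP//B3LYP-D3(BJ)/def2-SVP in the gas phase for the tert-butoxy member, 7.3 kcal/mol, is lower than that for the isopropyl member, 19.0 kcal/mol.

O4, C3 and C2 are the three atoms at the ends of the two breaking bonds. The charge on C3 at the transition state of the tert-butoxy member, 0.29 e, is more positive than that at the transition state of the isopropyl member, 0.25 e, and the charge on C2 at the transition state of the tert-butoxy member, 0.40 e, is more negative than that at the transition state of the isopropyl member, 0.43 e. At the remaining atom, the charge on O4 at the transition state of the tert-butoxy member, -0.46 e, is more negative than that at the transition state of the isopropyl member, -0.41 e. Does the charge on O4 go along with the barrier here?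

In this pair the lower barrier in electronic energy above the reactant at its lowest located minimum at ωB97M-V/def2-TZVP//B3LYP-D3(BJ)/def2-SVP in the gas phase goes with the more negative charge on O4 at the transition state.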